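Given `c1c2c(ccc1C)[C@]1([C@@H:2](O)O2)CC[C@@]2([C@@H](Oc3cc(ccc23)C)O1)O.c1cccc2c1C(=O)[N:6]([O:3])C2=O>>Cc1ccc2[C@@]3(O)[C@H](O[C@@]4([C:2](Oc5c4ccc(c5)C)O)CC3)Oc2c1.C1(=O)c2c(C(=O)[N:6]1[OH:3])cccc2`, the forecaster thought of an oxygen radical pulling hydrogen H2 off carbon C2. The reaction is a hydrogen atom transfer to the phthalimide N-oxyl radical. The forecaster saw the drawings, the bonds that change, the method and what was asked, but no number.

What has to be known to estimate a barrier for this step? The strength of the bond being given up comes to mind at once. The forecaster reasoned that the two oxygens on C2 would weaken C2-H2 well below the bond of an ordinary secondary carbon. It expected the hydroxyl oxygen to do the greater share of the stabilising, and the aryl ether oxygen to donate less. What of the bond being made? The forecaster judged the new oxygen-hydrogen bond in the hydroxy imide to be relatively weak, so it expected a step close to thermoneutral, perhaps slightly uphill.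

Would that alone make the barrier small? The forecaster argued that the electron-poor oxyl radical would pair well with a hydridic hydrogen, and it expected polar stabilisation to help at the saddle point. It still expected this radical to keep an intrinsic barrier. It also expected part of the attraction between the two partners to be lost at the saddle point, and that loss should add to the cost.

Where should H2 sit at the transition state? The forecaster pictured it close to the centre between C2 and O3. It reasoned that a slightly uphill step and the smaller oxygen partner would make H2-O3 the shorter of the two bonds.

Each of these claims needs its number. Counting starts at the partners' complex, with gas-phase electronic energy. Energies and structures were computed with OrbMol v2 (a neural network potential). The potential stands in for ωB97M-V with def2-TZVPD. The electronic energies were corrected by a small network taught on like steps at the potential's target DFT level. The climb comes out as a 19.1 kcal/mol barrier, and the blind guess of 12.0 kcal/mol for the barrier was 7.1 kcal/mol too low. Next comes a 3.0 kcal/mol reaction energy from the first minimum to the last, where the products stay together as one complex. Only one starting arrangement and conformer of the partners was followed.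

What happens inside the radical itself? The geometries show N6-O3 of length 1.25 Å in the path's first minimum, an N6-O3 distance of 1.32 Å in the transition structure and an N6-O3 distance of 1.36 Å at the product end.

How far has the hydrogen moved from its carbon? The optimised structures have C2-H2 of length 1.09 Å at the start of the path and a C2-H2 distance of 1.29 Å at the saddle. The forecast of 1.29 Å for C2-H2 turned out right to the printed digit.

And how close is it to its new partner? The finished bond in the product gives the measure, with an H2-O3 distance of 0.98 Å in the path's last minimum. The saddle point shows H2-O3 at 1.27 Å. The guess of 1.21 Å for H2-O3 turned out 0.06 Å too short. Electronic energies hold no zero-point energy, and a hydrogen moves in this step. The drawing leaves out a hydrogen bond from a hydroxyl hydrogen that stays on its atom to a carbonyl oxygen (two bonds from N6), present at all three points. Not drawn is a hydrogen bond at the end, from the former H2 to a bridging oxygen (two bonds from C2).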